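A cyclobutyl ring sits on one alkene carbon of the reactant and a methylene group bearing an azide sits on the other: `C1CC(/[CH:1]=[CH:5]/[CH2:6][N:3]=[N+:8]=[N-:7])C1>>C1CC([C@H:1]([N:7]=[N+:8]=[N-:3])[CH:5]=[CH2:6])C1`. As drawn, from left to right, this step is a [3,3]-sigmatropic shift of an allylic azide (Winstein rearrangement). The labelled atoms form one unbranched chain in the reactant: C1, C5, C6, N3, N8, N7. C1 carries one hydrogen and the cyclobutyl ring, and the double bond C1-C5, drawn trans, joins it to C5, which carries one hydrogen. C6 is a methylene carbon bonded to C5 on one side and to N3 on the other. The azide group is drawn with two double bonds, N3 bound to carbon, a formal positive charge on the central atom N8 and a formal negative charge on the terminal atom N7. C5, C6 and the nitrogens bear no further substituent. Between the two structures, N7-C1 forms and N3-C6 breaks. C6-C5 rises to a double bond and C5-C1 drops to a single bond. N7-N8 and N8-N3 are drawn as double bonds on both sides. The cyclobutyl ring has no bond among those that change. In the product, a new carbon-nitrogen bond links C1 to N7, and N3 is the terminal nitrogen, bearing the formal negative charge. C1 is a stereocentre drawn with one configuration, bearing hydrogen, the cyclobutyl ring, the azide group and a vinyl group that ends in the methylene carbon C6. Gas phase, electronic energies, barriers from the reactant at its lowest located minimum; the geometries come from B3LYP-D3(BJ)/def2-SVP. This step's barrier reads 23.4 kcal/mol at B3LYP-D3(BJ)/def2-SVP and 25.9 kcal/mol at ωB97M-V/def2-TZVP, a move by +2.5 kcal/mol. For that change the class's median is +2.6 kcal/mol over 46 steps computed alike; eight of ten lie between +2.3 kcal/mol and +3.3 kcal/mol; this step lies inside that span. A next step of this class computed alike: its barrier at B3LYP-D3(BJ)/def2-SVP plus the class's median, give or take 0.7 kcal/mol, is what to expect at ωB97M-V/def2-TZVP: it held in eight of ten or more of these steps. This step's own sum, 26.0 kcal/mol, misses its barrier at ωB97M-V/def2-TZVP by 0.1 kcal/mol: within the allowance; without the median added the miss is 2.5 kcal/mol; this step is itself among the 46 steps counted.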